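`C[c:4]1c(=O)o[cH:6][cH:8][cH:7]1.CS[C:5]#[CH:1]>>CS[C:5]1=[CH:1][C@@H:6]2OC(=O)[C@@:4]1(C)[CH:7]=[CH:8]2`

`C[c:4]1c(=O)o[cH:6][cH:8][cH:7]1.c1csc([C:5]#[CH:1])c1>>C[C@:4]12C(=O)O[C@H:6]([CH:8]=[CH:7]1)[CH:1]=[C:5]2c1cccs1`

The two reactions shown share their class: either one, taken from left to right as drawn, is a Diels-Alder reaction of a 2-pyrone with an alkyne.

One group separates the two structures: C5 carries a methylthio group in the methylthio member and a 2-thienyl group in the 2-thienyl member. In the methylthio member the sulfur atom of the group is bonded to C5; in the 2-thienyl member a ring carbon beside the ring sulfur is bonded to C5. The left-hand side of each reaction holds two separate molecules: a six-membered lactone ring bearing a methyl group, and an alkyne with one substituent. The right-hand side holds one bicyclic lactone. C4, the ring carbon that bears the methyl group and is bonded to the carbonyl carbon, and C6, the ring carbon bonded to the ring oxygen, are its bridgeheads. In both reactions C4-C5 forms and C6-C1 forms, and no bond breaks outright. The triple bond C5-C1 is a double bond on the right-hand side. In the ring, C4-C7 drops to a single bond, C8-C6 drops to a single bond, and C7-C8 rises to a double bond. The changed group therefore stands on an atom whose bonds change, on both sides of each reaction. On the left-hand side it is on the alkyne carbon C5, bonded to C1. On the right-hand side it is on the alkene carbon C5, bonded to C1 and to the bridgehead C4.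

Neither the level nor the medium changes: each number is a reaction energy at B3LYP-D3(BJ)/def2-SVP in the gas phase; the same structures, optimised at B3LYP-D3(BJ)/def2-SVP, are used for both kinds of energy, and the harmonic frequencies come from that level; for both members the reaction energy is taken between the separate, relaxed molecules of the two sides, right-hand side less left-hand side; two reaction energies within 1.0 kcal/mol of each other are too close to call; otherwise the more negative one is named as the lower; free energy is meant at 298.15 K, with each molecule as an ideal gas at 1 atm; a product that is one molecule has less free motion than the two reactants had, and only the free energy counts that loss of entropy. Taken in electronic energy, the reaction energy is -35.2 kcal/mol in the methylthio member's case and -33.5 kcal/mol in the 2-thienyl member's; the two differ by 1.7 kcal/mol, with the methylthio member the lower. In free energy the methylthio member shows a reaction energy of -17.1 kcal/mol, the 2-thienyl member one of -15.0 kcal/mol: the methylthio member is lower in reaction energy by 2.1 kcal/mol. The difference, the 2-thienyl member's reaction energy less the methylthio member's, is what a formal exchange would cost or give: the 2-thienyl member's reaction forwards together with the methylthio member's backwards. On going from electronic energy to free energy the reaction energy of the methylthio member shifts by +18.1 kcal/mol, the one of the 2-thienyl member by +18.5 kcal/mol; that takes the difference from +1.7 kcal/mol to +2.1 kcal/mol: a change of 0.4 kcal/mol. Within the class (533 counted pairs from 315 reactions), one reaction energy shifts by 17.9 kcal/mol and a pair's difference by 0.6 kcal/mol (median sizes); in eight pairs out of ten the difference changes by 1.9 kcal/mol at most; 414 pairs can be ranked in electronic energy, and in free energy the ranking is unchanged in 359, reversed in 2 and lost, as too close, in 53; this pair was itself counted. If a further pair from the class is to be judged, no correction is applied: the difference in electronic energy is taken over in free energy, and eight times out of ten that misses by 1.9 kcal/mol or less; of the 414 ranked pairs the ranking survives in 359; single reaction energies are shifted at least twice as much, 17.9 kcal/mol against 0.6 kcal/mol in the median; the 1.9 kcal/mol reflects how the differences scatter, not how accurate the harmonic treatment is. Carried over unchanged, this pair's difference would be off by 0.4 kcal/mol, within the 1.9 kcal/mol allowed; in electronic energy as in free energy, the lower reaction energy belongs to the methylthio member.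

How often such an estimate holds was counted on some computed cases of the class; for further cases it may hold less often.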